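Groups on the reacting atoms, straight off the drawing: `CC(=O)[N-:4]/[N+:5](C)=[N:3]/C.C/[CH:2]=[CH:6]\C>>CC(=O)[N:4]1[N:5](C)[N:3](C)[C@@H:2](C)[C@H:6]1C`. As drawn, from left to right, this step is a 1,3-dipolar cycloaddition of an azimine to an alkene. In the azimine, N4 carries the acetyl group and the formal negative charge. The middle atom N5 carries a methyl group and the formal positive charge, and it is double-bonded to N3, which carries a methyl group of its own. The alkene has a methyl group and a hydrogen on each of C2 and C6, with the two methyl groups drawn cis across the C2-C6 double bond. Two bonds form: N3-C2 and N4-C6. Each of them joins an end atom of the azimine to an alkene carbon, and N5 takes no new bond. N3-N5 drops to a single bond, and C2-C6 drops to a single bond. What is new in the product `CC(=O)[N:4]1[C@H:6](C)[C@H:2](C)[N:3](C)[N:5]1C` is a ring of five atoms, N4, N5, N3, C2 and C6, with an acetyl group on N4, a methyl group on each of the other four, and no formal charge on N4 or N5. Measured from the separated molecules, the two barriers share one level, B3LYP-D3(BJ)/def2-SVP in the gas phase, which also gave geometries and harmonic frequencies; in this class two molecules meet at the saddle point. The energy that vibrations keep at absolute zero, the zero-point energy, differs between starting point and saddle point: that difference is added to the electronic barrier. This step's barrier is 8.2 kcal/mol in electronic energy and 9.9 kcal/mol with zero-point energy: a correction of +1.7 kcal/mol. The class is counted over 198 steps: their median correction is +1.6 kcal/mol, and four in five of them fall between +1.2 kcal/mol and +2.0 kcal/mol; the step told here lies inside that range. The rule to carry over: electronic barrier plus 1.6 kcal/mol gives the barrier with zero-point energy, within 0.4 kcal/mol for at least four in five counted steps. Here: 9.8 kcal/mol by the sum, 9.9 kcal/mol by the calculation: 0.1 kcal/mol apart, inside the margin.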